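The forecaster thought of polarized ketenes on seeing what we have on the board: `O=[C:2]=[CH:9]F.CC(Cl)=[C:6]=[O:7]>>C/C(Cl)=[C:6]1/[C@H:9](F)[C:2](=O)[O:7]1`.

The step drawn here, read from left to right, is a [2+2] cycloaddition of two ketenes to a 4-alkylidene beta-lactone (the diketene type).

Partner A is `O=[C:2]=[CH:9]F`, which bears C2 and C9, and partner B is `CC(Cl)=[C:6]=[O:7]`, which bears C6 and O7.

Let us read the drawing before anything else. Two new bonds form, C9-C6 and C2-O7. The product carries a four-membered ring, and the carbon bearing the methyl group and the chlorine now stands outside that ring.

Now we follow the forecaster's line of thought. The forecaster reasoned that the terminal carbon of a ketene should be the nucleophilic end and the central carbon the electrophilic end. It expected C9 to attack C6. Electron density should then flow onto O7, and O7 should then swing in to close onto C2. The forecaster thought that the fluorine on C9 would damp the nucleophilicity of that carbon. It also thought that the chlorine and the methyl group would hinder the approach to C6 a little. The forecaster concluded that both effects would push the barrier up and that the intrinsic reactivity of ketenes toward each other would hold it down. It expected the carbon-carbon bond to be the more advanced of the two at the saddle point and the carbon-oxygen bond to stay long. The forecaster reasoned that oxygen closure would trail carbon attack. From the structures one would expect a central transition state.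

We leave that on the left of the board and turn to the calculation, taking the energies first.

Energies are given in free energy (low modes after Grimme, 1 M) at B3LYP-D3(BJ)/def2-SVP in the gas phase, unless something else is named, and a barrier is counted from the complex of the two partners.

The step as a whole comes out with a reaction energy of -35.1 kcal/mol in free energy (low modes after Grimme, 1 M) between the minima at the two ends of the path at B3LYP-D3(BJ)/def2-SVP in the gas phase.

How is the climb paid for? We start with what each molecule pays to distort.

The electronic distortion energy of partner A at B3LYP-D3(BJ)/def2-SVP in the gas phase, 8.2 kcal/mol, is smaller than that of partner B, 14.4 kcal/mol.

The quantity we came for is a barrier in free energy (low modes after Grimme, 1 M) above the complex of the two partners at B3LYP-D3(BJ)/def2-SVP in the gas phase that comes to 16.5 kcal/mol.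

The blind forecast of 24.0 kcal/mol for the barrier in free energy (low modes after Grimme, 1 M) above the complex of the two partners at B3LYP-D3(BJ)/def2-SVP in the gas phase was 7.5 kcal/mol too high.

Now we go to the geometry of the saddle point itself, one bond at a time. The optimised structure has a single imaginary frequency of 359i cm-1.

Along that motion, C9-C6 makes up 73% of the stretching of the two forming bonds in the imaginary mode.

The carbon-carbon closure shows a C9-C6 distance of 2.00 Å at the transition state.

The forecast of 2.05 Å for C9-C6 was 0.05 Å too long, which counts as a hit.

The carbon-oxygen closure shows a C2-O7 distance of 2.39 Å.

The forecast of 2.50 Å for C2-O7 was 0.11 Å too long, which counts as a hit.

For scale on the board, the closed ring has a C9-C6 distance of 1.51 Å at the product end of the path and a C2-O7 distance of 1.39 Å.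

Distances alone leave one question open: how far has the electronic structure moved along the way?

Bond orders are Wiberg bond orders in the IAO basis and charges are IAO charges.

The new bonds stand with C9-C6 with a bond order of 0.38 at the transition state and C2-O7 with a bond order of 0.12.

The bonds of the old ketene frameworks stand with C9-C2 with a bond order of 1.32 and C6-O7 with a bond order of 1.63.

Let us also write down the frontier orbitals and the charge on each molecule. The gap from the HOMO of partner B to the LUMO of partner A, 4.0 eV, is smaller than the gap from the HOMO of partner A to the LUMO of partner B, 4.7 eV.

On the charges, partner A has given up 0.29 e of charge at the transition state, and partner B has taken up 0.29 e of charge at the transition state.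

Now we put the progress of the bonds in percentages. C9-C6 stands at 39% of its change in bond order at the transition state, and C2-O7 stands at 12% of its change in bond order.

The two forming bonds have made 25% of their change in bond order on average.

The calculation assigns the step a synchronicity of 0.47 at the transition state.

The blind forecast that the transition state would be central does not hold: the saddle point is early.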